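Student: How would somebody who sees only the drawn structures size up this ring closure, and what does the calculation then say?

Tutor: Let us take the forecaster's route and begin where it began. Here is the step with its labels: `C[Si](C)(C)C[C:4](/[CH:5]=[CH:6]\[CH:8]=[CH2:7])=[CH2:1]>>C[Si](C)(C)C[C:4]1=[CH:5][CH:6]=[CH:8][CH2:7][CH2:1]1`. To the forecaster, the open chain looked like a conjugated triene whose two methylene ends, C1 and C7, would join in a thermal six-electron ring closure. The forecaster reasoned that the cis central double bond should let the two ends reach each other, so that no isomerisation would be needed beforehand. It reasoned that the chain would only have to coil up, and that the ends would then turn in the disrotatory sense.

Next came the substituent. The trimethylsilylmethyl group is attached to C4, which is an inner carbon of the chain. The forecaster thought that this group would donate only weakly, and that it should shift the barrier very slightly because C4 is neither of the carbons that join. It expected the group to stay clear of the two ends as well. The forecaster concluded that the barrier should be essentially that of the unsubstituted parent closure, and it guessed a value a shade beneath that.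

For the geometry, the forecaster pictured the two ends as still well separated at the top of the path, compared with a finished single bond. It reasoned that the double bonds would be only partly reorganised there, so the transition state was expected to be central.

Before the numbers, read what the drawing itself demands. C7-C1 forms, and a six-membered ring results. C7-C8, C6-C5 and C4-C1 each drop to a single bond, while C8-C6 and C5-C4 each rise to a double bond. The product is `C[Si](C)(C)CC1=CC=CCC1`.

Now to the calculation, geometry to begin with. The optimised saddle point has a single imaginary frequency of 539i cm-1, and the path has a single stage. At that point the structure shows C7-C1 measuring 2.27 Å at the transition state. The forecast of 2.15 Å for C7-C1 was 0.12 Å too short, which counts as a hit. For scale, the finished ring has C7-C1 measuring 1.53 Å at the product end of the path.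

How far has the bonding come? A word on definitions: charges are IAO charges and bond orders are Wiberg bond orders in the IAO basis, at B3LYP-D3(BJ)/def2-SVP. The new link carries a bond order of 0.42 for C7-C1 at the transition state, and C7-C1 has covered 41% of the way to its product bond order. The three bonds drawn double in the open chain show a bond order of 1.48 for C7-C8, a bond order of 1.45 for C6-C5 and a bond order of 1.44 for C4-C1. The two that are drawn double in the ring show a bond order of 1.42 for C8-C6 and a bond order of 1.37 for C5-C4. On where the saddle point lies along the path, the blind forecast that the transition state would be central holds: the transition state is central.

The energies remain, and they need a convention: unless something else is named, an energy here is an electronic energy at ωB97M-V/def2-TZVP on geometries from B3LYP-D3(BJ)/def2-SVP in the gas phase, and a barrier is counted from the minimum at the reactant end of the path. Across the whole step the calculation finds a reaction energy in electronic energy between the minima at the two ends of the path at ωB97M-V/def2-TZVP//B3LYP-D3(BJ)/def2-SVP in the gas phase that comes to -27.5 kcal/mol. The climb itself comes out as a barrier of 22.7 kcal/mol in electronic energy above the minimum at the reactant end of the path at ωB97M-V/def2-TZVP//B3LYP-D3(BJ)/def2-SVP in the gas phase. The blind forecast of 29.5 kcal/mol for the barrier in electronic energy above the minimum at the reactant end of the path at ωB97M-V/def2-TZVP//B3LYP-D3(BJ)/def2-SVP in the gas phase was 6.8 kcal/mol too high.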